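`[C@@H]1(C)CCC[N:1]1[C@H]1CN(CC1)c1ccc(cc1)NC(c1cccs1)=O.[CH3:9][Br:3]`

What does it cost to put a fourth carbon on the nitrogen N1 of this amine?

The step as drawn is `[C@@H]1(C)CCC[N:1]1[C@H]1CN(CC1)c1ccc(cc1)NC(c1cccs1)=O.[CH3:9][Br:3]>>C[C@@H]1CCC[N@+:1]1([C@@H]1CCN(c2ccc(NC(=O)c3cccs3)cc2)C1)[CH3:9].[Br-:3]`. The drawing shows a substitution of halide by a tertiary amine.

Which bonds change? One bond forms, N1-C9, and one breaks, C9-Br3. In the product, N1 has four carbon neighbours and a formal positive charge, and Br3 is a bromide ion.

What surrounds the reacting atoms? The substrate holds two saturated five-membered rings, and one of them bears a methyl group. N1 belongs to that methylated ring and is bonded to the carbon that holds the methyl group. Its third carbon neighbour belongs to the other ring. C9 carries three hydrogens and Br3.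

How long are the two bonds at the transition state? Two reference lengths give the scale: the calculation shows C9-Br3 at 1.94 Å at the path's reactant end, and N1-C9 at 1.49 Å at the end of the path. The saddle point itself has lengths of 1.94 Å for N1-C9 and 2.49 Å for C9-Br3 at the transition state.

What are these two stretched bonds worth? Here, GFN2-xTB provided the Wiberg bond orders and the charges. The computed structure shows a bond order of 0.39 for N1-C9 at the saddle point, beside a bond order of 0.54 for C9-Br3.

Which of the two molecules gives up electrons? The substrate has given up charge at the saddle point, and the bromomethane has taken up charge at the saddle point.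

That leaves the opening question, the energy. The neural network potential OrbMol v2 provided both energies and geometries. Now the convention: counting starts at the two partners' complex, with gas-phase electronic energy, except where stated. For putting the fourth carbon on N1, the calculation returns a barrier of 28.8 kcal/mol. The path started from a single initial conformer. The potential was built to copy ωB97M-V with def2-TZVPD.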